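`C=[CH:2]C.[H]/N=[C:3](\C)[NH2:1]`

Which bonds have to be made and broken among C2, C3, N1 and H2 can be read from the reaction as drawn: `C=[CH:2]C.[H]/N=[C:3](\C)[NH2:1]>>[H]/N=[C:3](\C)[C:2](=C)C.[NH3:1]`. The class of this step gathers steps that start from two molecules, drawn from a public data set and recomputed at one level, in each of which, as here, a carbon-carbon bond forms, a hydrogen-nitrogen bond forms, a carbon-hydrogen bond breaks and a carbon-nitrogen bond breaks. In the steps of one class the same bonds change and the same ones share an atom; the members have at most 10 non-hydrogen atoms.

One partner is propene. Its central carbon, C2, carries H2, a methyl group and a double bond to a methylene end. The other partner is acetamidine. Its central carbon, C3, carries the amino nitrogen N1, a methyl group and a double bond to an imine nitrogen that bears one hydrogen. Besides its bond to C3, N1 has two hydrogens of its own. On the hydrogen's side of the step, C2-H2 breaks and N1-H2 forms. On the carbon's side, C3-N1 breaks and C3-C2 forms. At the saddle point the reacting atoms C2, C3, N1 and H2 form a ring of four atoms, in which C2 is linked to C3 and H2, and N1 to H2 and C3. The new bond C3-C2 joins the two carbon skeletons in one imine: C3 now bears C2 where it bore N1, and C2 bears C3 where it bore H2. The new bond N1-H2 gives the second product, ammonia.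

The two barriers told here count from the separated molecules; in this class two molecules meet at the saddle point; all at B3LYP-D3(BJ)/def2-SVP in the gas phase, the geometries and harmonic frequencies too. No vibration is ever at rest; what all of them keep at absolute zero is the zero-point energy, and its change enters the barrier. A correction of -1.4 kcal/mol leads from this step's barrier of 73.0 kcal/mol in electronic energy to 71.6 kcal/mol with zero-point energy. Among 130 steps of this class the correction runs from -2.6 kcal/mol to -0.4 kcal/mol in four cases of five, with -1.6 kcal/mol as its median; the step told here lies inside that range. On a further step of the class take 1.6 kcal/mol off the electronic barrier and keep a margin of 1.2 kcal/mol: that held in at least four of five counted steps. Here: 71.4 kcal/mol with the median correction, 71.6 kcal/mol by the calculation: 0.2 kcal/mol apart, inside the margin.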